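Notes to self on `CC(C)(C)[CH:8]=[N+:3]=[N-:9].CS[CH:5]=[CH2:7]>>CS[C@H:5]1[C@H:8](C(C)(C)C)[N:3]=[N:9][CH2:7]1`. Start with what sits where. In `CC(C)(C)[CH:8]=[N+:3]=[N-:9]` the carbon C8 carries a tert-butyl group and one hydrogen, and it is joined to N3, which carries the formal positive charge; the terminal N9 carries the negative one. In `CS[CH:5]=[CH2:7]` the alkene carbon C5 carries the methylthio group, while C7 is a plain methylene end. The product `CS[C@H:5]1[C@H:8](C(C)(C)C)[N:3]=[N:9][CH2:7]1` is a ring of five atoms as drawn, with the tert-butyl carbon C8 and the sulfur-bearing carbon C5 as neighbours.

Bookkeeping of bonds: C8-C5 forms and N9-C7 forms, two new bonds. C8-N3 drops to a single bond and C5-C7 drops to a single bond. At the saddle point the reacting atoms form a ring of five atoms.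

The saddle point and the minima on both sides were optimised at B3LYP-D3(BJ)/def2-SVP; every other level below is a single point on those structures. Open questions: how high is the barrier, what does the ring closure give back, and how do these numbers differ from one level to another?

Convention for the energies: what follows is electronic energy at B3LYP-D3(BJ)/def2-SVP in the gas phase wherever nothing else is named, with each barrier counted from the separated molecules. At the geometry's own level the calculation finds a barrier in electronic energy above the separated molecules at B3LYP-D3(BJ)/def2-SVP in the gas phase that comes to 12.7 kcal/mol. The product side comes with a -34.3 kcal/mol reaction energy in electronic energy between the separate, relaxed molecules of the two sides at B3LYP-D3(BJ)/def2-SVP in the gas phase.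

Now the single points, one name after another. For the next level I have a barrier in electronic energy above the separated molecules at PBE0-D3(BJ)/def2-TZVP//B3LYP-D3(BJ)/def2-SVP in the gas phase that comes to 14.6 kcal/mol. Against the starting level, in electronic energy in the gas phase, the change from B3LYP-D3(BJ)/def2-SVP to PBE0-D3(BJ)/def2-TZVP//B3LYP-D3(BJ)/def2-SVP raises the barrier, counted from the separated molecules, by 1.8 kcal/mol. Its companion number is a -38.8 kcal/mol reaction energy in electronic energy between the separate, relaxed molecules of the two sides at PBE0-D3(BJ)/def2-TZVP//B3LYP-D3(BJ)/def2-SVP in the gas phase.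

Then comes a barrier in electronic energy above the separated molecules at M06-2X/def2-TZVP//B3LYP-D3(BJ)/def2-SVP in the gas phase that comes to 18.4 kcal/mol. As for the shift, in electronic energy in the gas phase, the change from B3LYP-D3(BJ)/def2-SVP to M06-2X/def2-TZVP//B3LYP-D3(BJ)/def2-SVP raises the barrier, counted from the separated molecules, by 5.7 kcal/mol.

The remaining two levels share a functional name and differ in basis set. One of them yields a barrier in electronic energy above the separated molecules at ωB97X-D/def2-TZVP//B3LYP-D3(BJ)/def2-SVP in the gas phase that comes to 18.6 kcal/mol. Here in electronic energy in the gas phase, the change from B3LYP-D3(BJ)/def2-SVP to ωB97X-D/def2-TZVP//B3LYP-D3(BJ)/def2-SVP raises the barrier, counted from the separated molecules, by 5.9 kcal/mol. With the other basis set the computed value is a barrier in electronic energy above the separated molecules at ωB97X-D/6-311+G(d,p)//B3LYP-D3(BJ)/def2-SVP in the gas phase that comes to 16.1 kcal/mol. For this last one, in electronic energy in the gas phase, the change from B3LYP-D3(BJ)/def2-SVP to ωB97X-D/6-311+G(d,p)//B3LYP-D3(BJ)/def2-SVP raises the barrier, counted from the separated molecules, by 3.4 kcal/mol.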